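Every nitrogen in the chain of `C/[N:3]=[N+:5](\C)[N-:2]C` carries a methyl group: N3, N5 and N2 each have one. In `FC(F)(F)[C:9]#[CH:7]` the triple bond has a trifluoromethyl group on C9 and a lone hydrogen on C7, and the product as drawn is `C[N:3]1[N:5](C)[N:2](C)[C:9](C(F)(F)F)=[CH:7]1`. As drawn, from left to right, this step is a 1,3-dipolar cycloaddition of an azimine to an alkyne. The three nitrogens make an open chain with N5 in the middle. N5 bears the formal plus charge, N2 bears the formal minus charge, and N3 is tied to N5 by a double bond. The alkyne is terminal: C7 is its end carbon, and C9 is the inner one, joined to the carbon of the trifluoromethyl group. Two bonds form, one at each end of the nitrogen chain: N3-C7 forms at the end carbon of the alkyne, and N2-C9 forms at the inner one. N3-N5 drops to a single bond, and C7-C9 drops to a double bond. The product is a closed ring of N3, N5, N2, C9 and C7, in which each nitrogen has three single bonds and no atom carries a formal charge.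

Barriers are told in electronic energy, at B3LYP-D3(BJ)/def2-SVP; the geometries are those optimised in the gas phase, and a solvent model enters by single-point energies on them; barriers are heights above the separated molecules. This step's barrier stands at 12.7 kcal/mol in a conductor-like polarizable continuum model of acetonitrile and at 11.5 kcal/mol in the SMD (solvation model based on density) continuum model of acetonitrile, and the shift is -1.2 kcal/mol. In the class as counted, 418 steps, a median shift of -1.0 kcal/mol is found, and a span of -1.5 kcal/mol to -0.5 kcal/mol for eight of ten; this step belongs to those counted and lies within that span. If a further step of this class is in question, to get the barrier in the SMD model of acetonitrile, take 1.0 kcal/mol off the one in the conductor-like model of acetonitrile, plus or minus 0.5 kcal/mol, the farthest that the span runs from its median; that margin is on the change of model alone. Carried out on this step, the rule gives 12.7 kcal/mol less 1.0 kcal/mol, that is 11.7 kcal/mol; computed in the SMD model of acetonitrile, the barrier is 11.5 kcal/mol, and that leaves 0.2 kcal/mol, inside the margin; with nothing taken off the gap would be 1.2 kcal/mol.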